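The question is which bonds change in the step `CCC[C:8]#[N+:3][S-:1].CC(=O)[C:7]#[CH:5]>>CCC[c:8]1[n:3][s:1][c:7](C(C)=O)[cH:5]1` and how high its barrier is.

Two bonds have to be made, C8-C5 and S1-C7, and no bond has to be broken: the other two changes are at C8-N3 and C5-C7, each drawn as a triple bond in a reactant and as a ring bond in the product. One reactant, `CCC[C:8]#[N+:3][S-:1]`, is a nitrile sulfide: a chain of three atoms, C8, N3 and S1 in that order, with a propyl group on C8, a formal positive charge on N3 and a formal negative charge on S1. The other reactant, `[CH:5]#[C:7]C(C)=O`, is a terminal alkyne: C5 carries one hydrogen, C7 carries the acetyl group, and the triple bond C5-C7 joins them.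

The two ends of the chain are C8 and S1, and these are the atoms that take up new partners. C8 bonds to C5, the carbon with the hydrogen, and S1 bonds to C7, the carbon with the acetyl group. N3 stands in the middle of the chain and stays bonded to both C8 and S1.

The product `CCC[c:8]1[cH:5][c:7](C(C)=O)[s:1][n:3]1` contains a five-membered ring of three carbons, one nitrogen and one sulfur. Three of its ring atoms come from one reactant and two from the other. Going round the ring from the sulfur gives S1, N3, C8, C5, C7 and back to S1. The propyl group stays on C8 and the acetyl group stays on C7, so the ring carbon with the acetyl group is bonded to sulfur and the ring carbon with the propyl group is bonded to nitrogen. The one ring hydrogen stays on C5, between them. Every atom of the two reactants reappears in the product, and the formal charges drawn on N3 and S1 are absent there. The step therefore turns two molecules into one. What the structures leave open is the height of the barrier on the way to that product.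

Energies are electronic, at B3LYP-D3(BJ)/def2-SVP; the barrier is counted from the complex of the two partners; each number in a solvent rests on single points at the gas-phase geometries and is set against the gas phase; 0.5 kcal/mol or less counts as about the same. For this step the calculation finds a barrier of 13.3 kcal/mol in the gas phase. The conductor-like model lowers the barrier by 1.7 kcal/mol in acetonitrile and lowers it by 0.8 kcal/mol in toluene. SMD lowers the barrier by 2.1 kcal/mol in acetonitrile and lowers it by 1.1 kcal/mol in toluene. The conductor-like model and SMD lie within 0.5 kcal/mol of each other in the barrier, for each solvent. Charges are IAO charges. The labelled atoms are S1, N3 and C8 of the chain in `CCC[C:8]#[N+:3][S-:1]` and C5 and C7 of the triple bond in `[CH:5]#[C:7]C(C)=O`; at them C8-C5 and S1-C7 form, and C8-N3 and C5-C7 change in bond order. Signs aside, the labelled atoms bear about as much charge at the transition state as at the reactant end of the path. Take 100 steps computed alike whose labelled atoms bear about as much charge, signs aside, at the transition state: acetonitrile in the conductor-like model lowers the barrier in 48 of them, leaves it about the same in 35 and raises it in 17; this step is among the 48 with the lower barrier; in SMD acetonitrile lowers this step's barrier.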